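What can be read off the drawings before any energy enters? The tert-butyl member is `[N-:1]=[N+:7]=[O:4].CC(C)(C)[CH:6]=[CH2:8]>>CC(C)(C)[C@H:6]1[O:4][N:7]=[N:1][CH2:8]1`. The group on C6 is the one difference: here a tert-butyl group, joined through carbon, and in the other member an isopropoxy group, joined through oxygen, in the alkene `[CH2:8]=[CH:6]OC(C)C`. The group therefore sits directly on a reacting atom. C6 belongs to the double bond and gains a bond to O4, while its neighbour C8, the methylene end, gains a bond to N1. A ring of five atoms closes, with O4, N7 and N1 from `[N-]=[N+]=O` and C6 and C8 from the alkene.

What should this one change do? The forecaster reasoned that the reaction would be driven mainly by donation from the filled orbital of the alkene into the empty orbital of the dipole. It reasoned that the oxygen lone pair of the isopropoxy group would raise that filled level and push density onto C8. It argued that the same lone pair would stabilise positive character at C6. The tert-butyl group was thought to be only a weak donor. The forecaster judged that this group would stabilise charge at C6 less well. The forecaster concluded that the isopropoxy member would have the lower barrier, and it guessed a gap of definite size.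

What follows is electronic energy at ωB97M-V/def2-TZVP on geometries from B3LYP-D3(BJ)/def2-SVP in the gas phase, with each barrier counted from the separated molecules, wherever nothing else is named. The direction: the blind forecast that the isopropoxy member would have the lower barrier holds: the barrier in electronic energy above the separated molecules at ωB97M-V/def2-TZVP//B3LYP-D3(BJ)/def2-SVP in the gas phase for the tert-butyl member, 27.3 kcal/mol, is higher than that for the isopropoxy member, 26.0 kcal/mol. The blind forecast of 4.5 kcal/mol for the gap by which the isopropoxy member would lie below the other, both barriers taken in electronic energy above the separated molecules at ωB97M-V/def2-TZVP//B3LYP-D3(BJ)/def2-SVP in the gas phase, came out 3.2 kcal/mol too large. What, then, is the gap itself? The calculation finds that the barrier in electronic energy above the separated molecules at ωB97M-V/def2-TZVP//B3LYP-D3(BJ)/def2-SVP in the gas phase of the isopropoxy member lies 1.3 kcal/mol below that of the tert-butyl member.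

What has to be known next is how the bonds stand in each transition state. The bond orders are of Wiberg's kind, in the IAO basis, at B3LYP-D3(BJ)/def2-SVP. The group stands on C6. The bond to ask about is O4-C6. How far has it come in each member? The share of its change in bond order that O4-C6 has made at the transition state of the tert-butyl member, 33%, is larger than that at the transition state of the isopropoxy member, 26%. The other forming bond is N1-C8. Does it, or the mean of the two bonds, differ between the members? The two members are about the same in the mean share of their change in bond order that the two forming bonds have made and the share of its change in bond order that N1-C8 has made, all at the transition state. How do the two forming bonds stand against each other within the isopropoxy member? At the transition state of the isopropoxy member, N1-C8 is further along than O4-C6. How evenly do the bonds change in each member? The synchronicity at the transition state of the isopropoxy member, 0.71, is smaller than that at the transition state of the tert-butyl member, 0.85. And where on the path does the saddle point stand? The transition state is early in both members.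

Where does each step end, once the ring is closed? The tert-butyl member shows a reaction energy for the tert-butyl member of -14.7 kcal/mol in electronic energy between the separate, relaxed molecules of the two sides at ωB97M-V/def2-TZVP//B3LYP-D3(BJ)/def2-SVP in the gas phase. The isopropoxy member shows a reaction energy for the isopropoxy member of -15.7 kcal/mol in electronic energy between the separate, relaxed molecules of the two sides at ωB97M-V/def2-TZVP//B3LYP-D3(BJ)/def2-SVP in the gas phase.

One question remains: what does the method used for the geometries give for the two barriers? The barrier in electronic energy above the separated molecules at B3LYP-D3(BJ)/def2-SVP in the gas phase for the tert-butyl member, 21.6 kcal/mol, is higher than that for the isopropoxy member, 20.2 kcal/mol.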